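How high is the barrier of this step, and which number do I quote for it?

Begin with the drawing: `CC[CH:5]=[N+:7]=[N-:4].CO[C:6]#[CH:2]>>CC[C@@H:5]1[N:7]=[N:4][CH:2]=[C:6]1OC`. C5 carries an ethyl group and one hydrogen, and it is joined to N7, which is joined to the terminal N4. On the alkyne, C6 carries a methoxy group and C2 carries one hydrogen. As drawn, from left to right, this step is a 1,3-dipolar cycloaddition of a diazo compound to an alkyne. Two bonds form, C5-C6 and N4-C2. They close a ring of five atoms: C5, N7, N4, C2 and C6. C5-N7 drops to a single bond, and C6-C2 drops to a double bond.

From the structures one would expect the methoxy group to polarize the alkyne. The forecaster reasoned that its lone pair would feed electron density onto C2 and leave C6 electron-poor. The forecaster judged that the nucleophilic carbon C5 would pair well with C6. The forecaster expected that match to ease the barrier somewhat. For the overall energy, the forecaster reasoned that two strong sigma bonds would replace one pi bond of the alkyne and one of the nitrogen system. It thought the lost delocalization of the dipole would cost less than that gain. It expected a strongly exothermic step.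

Now the convention: unless something else is named, an energy here is an electronic energy at ωB97M-V/def2-TZVP on geometries from B3LYP-D3(BJ)/def2-SVP in the gas phase and a barrier is counted from the separated molecules. The saddle point gives an 11.9 kcal/mol barrier at ωB97M-V/def2-TZVP//B3LYP-D3(BJ)/def2-SVP in the gas phase, in electronic energy, above the separated molecules. The blind forecast of 18.0 kcal/mol for the barrier in electronic energy above the separated molecules at ωB97M-V/def2-TZVP//B3LYP-D3(BJ)/def2-SVP in the gas phase was 6.1 kcal/mol too high.

You asked which number to quote, so take the kinds of energy in turn, starting from that bare electronic energy. Zero-point energy gives a 12.9 kcal/mol barrier at ωB97M-V/def2-TZVP//B3LYP-D3(BJ)/def2-SVP in the gas phase, in electronic energy with zero-point energy, above the separated molecules. The enthalpy of activation is the difference in enthalpy between the saddle point and the separated molecules, with zero-point and thermal energy included. Next comes a 12.3 kcal/mol barrier at ωB97M-V/def2-TZVP//B3LYP-D3(BJ)/def2-SVP in the gas phase, in enthalpy, above the separated molecules. Free energy gives a 25.4 kcal/mol barrier at ωB97M-V/def2-TZVP//B3LYP-D3(BJ)/def2-SVP in the gas phase, in free energy (harmonic, 1 atm), above the separated molecules. Grimme's treatment of the low modes gives a 25.5 kcal/mol barrier at ωB97M-V/def2-TZVP//B3LYP-D3(BJ)/def2-SVP in the gas phase, in free energy (low modes after Grimme, 1 atm), above the separated molecules. A change of standard state gives a 23.5 kcal/mol barrier at ωB97M-V/def2-TZVP//B3LYP-D3(BJ)/def2-SVP in the gas phase, in free energy (harmonic, 1 M), above the separated molecules. The low-mode treatment at that standard state gives a 23.6 kcal/mol barrier at ωB97M-V/def2-TZVP//B3LYP-D3(BJ)/def2-SVP in the gas phase, in free energy (low modes after Grimme, 1 M), above the separated molecules.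

Now hold the structures still and change the method. Keeping the structures of the saddle point and of the minima on both sides as B3LYP-D3(BJ)/def2-SVP gave them, the barrier in electronic energy above the separated molecules in the gas phase is 8.9 kcal/mol at B3LYP-D3(BJ)/def2-SVP, 11.3 kcal/mol at B3LYP-D3(BJ)/def2-TZVP, 11.3 kcal/mol at M06-2X/6-311+G(d,p), 14.4 kcal/mol at ωB97X-D/def2-TZVP and 11.9 kcal/mol at ωB97M-V/def2-TZVP. Measured against the level that made the geometries, each method has its own shift. In electronic energy in the gas phase, the change from B3LYP-D3(BJ)/def2-SVP to B3LYP-D3(BJ)/def2-TZVP//B3LYP-D3(BJ)/def2-SVP raises the barrier, counted from the separated molecules, by 2.4 kcal/mol. In electronic energy in the gas phase, the change from B3LYP-D3(BJ)/def2-SVP to M06-2X/6-311+G(d,p)//B3LYP-D3(BJ)/def2-SVP raises the barrier, counted from the separated molecules, by 2.4 kcal/mol. In electronic energy in the gas phase, the change from B3LYP-D3(BJ)/def2-SVP to ωB97X-D/def2-TZVP//B3LYP-D3(BJ)/def2-SVP raises the barrier, counted from the separated molecules, by 5.5 kcal/mol.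

Continuum models of a solvent come last. Going from the gas phase to a conductor-like polarizable continuum model of toluene at B3LYP-D3(BJ)/def2-SVP, in electronic energy, raises the barrier, counted from the separated molecules, by 1.1 kcal/mol. Going from the gas phase to the SMD (solvation model based on density) continuum model of toluene at B3LYP-D3(BJ)/def2-SVP, in electronic energy, moves the barrier, counted from the separated molecules, by 0.5 kcal/mol: the two values count as about the same. Going from the gas phase to a conductor-like polarizable continuum model of acetonitrile at B3LYP-D3(BJ)/def2-SVP, in electronic energy, raises the barrier, counted from the separated molecules, by 1.9 kcal/mol.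

Where does the step lead? The step has a reaction energy of -65.9 kcal/mol at ωB97M-V/def2-TZVP//B3LYP-D3(BJ)/def2-SVP in the gas phase, in electronic energy, between the minima at the two ends of the path. The calculation gives a reaction energy of -62.3 kcal/mol at B3LYP-D3(BJ)/def2-SVP in the gas phase, in electronic energy, between the minima at the two ends of the path. The molecules show a reaction energy of -69.0 kcal/mol at ωB97M-V/def2-TZVP//B3LYP-D3(BJ)/def2-SVP in the gas phase, in electronic energy, between the separate, relaxed molecules of the two sides. The blind forecast of -42.0 kcal/mol for the reaction energy in electronic energy between the separate, relaxed molecules of the two sides at ωB97M-V/def2-TZVP//B3LYP-D3(BJ)/def2-SVP in the gas phase was 27.0 kcal/mol too high.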